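In `C/[CH:9]=[CH:8]/[CH2:6][O:2]/[CH:7]=[CH:3]\C1CCCC1>>C[C@@H:9]([CH:8]=[CH2:6])[C@@H:3](C1CCCC1)[CH:7]=[O:2]` one bond has to be made and one broken: C3-C9 forms and O2-C6 breaks. The left side is an ether. O2 joins C6, the methylene carbon of a butenyl chain, to C7, the oxygen-bearing carbon of a vinyl unit. C7 is double-bonded to C3, and C3 carries the cyclopentyl group. C8 is double-bonded to C9, and C9 carries a methyl group. Read from C3 to C9, the atoms form an open chain of six, C3, C7, O2, C6, C8 and C9, with a double bond at each end and the oxygen in the third position. This is the allyl vinyl ether of a Claisen rearrangement. O2-C6 is the middle bond of that chain, and C3-C9 joins its two ends, so the same six atoms stay connected in a new sequence.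

The drawn structures require four other changes. C7-O2 rises to a double bond, so C7 becomes the carbon of an aldehyde group. C6-C8 rises to a double bond, and C6 becomes the methylene end of a terminal vinyl group. C3-C7 drops to a single bond, and C8-C9 drops to a single bond. The cyclopentyl ring, five carbons as drawn, stays on C3, and the methyl group stays on C9. In the product, C3 and C9 are neighbouring stereocentres, each bearing one hydrogen. The reactant's double bonds have a defined geometry as drawn: the methyl group and C6 stand trans across C8-C9, and O2 and the cyclopentyl group stand cis across C3-C7. All six changes belong to this single step, and at its saddle point the six reacting atoms form a ring in a boat shape. How high does this saddle point stand?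

Each number in a solvent rests on single points at the gas-phase geometries, in electronic energy at B3LYP-D3(BJ)/def2-SVP, and is set against the gas phase; the barrier is counted from the minimum at the reactant end of the path; up to 0.5 kcal/mol counts as about the same. In the calculation, the passage from the ether to the aldehyde carries a barrier of 29.5 kcal/mol in the gas phase. Acetonitrile lowers the barrier by 1.6 kcal/mol in the conductor-like model and lowers it by 0.5 kcal/mol in SMD: the second counts as about the same as in the gas phase. Toluene lowers the barrier by 0.8 kcal/mol in the conductor-like model and raises it by 0.2 kcal/mol in SMD: the second counts as about the same as in the gas phase. Of the two solvents in the conductor-like model, acetonitrile gives the lower barrier, by 0.8 kcal/mol. The charges are IAO charges. The labelled atoms are C3, C7, O2, C6, C8 and C9, the six atoms of the chain as drawn, and at them C3-C9 forms, O2-C6 breaks, C7-O2 rises to a double bond, C6-C8 rises to a double bond, C3-C7 drops to a single bond and C8-C9 drops to a single bond. At the transition state the labelled atoms bear 0.25 e more charge, signs aside, than at the reactant end of the path. In every 100 steps computed alike whose labelled atoms bear over 0.10 e more charge, signs aside, at the transition state, acetonitrile in the conductor-like model lowers the barrier in 64, raises it in 15 and leaves it about the same in 21: this step belongs to the 64 with the lower barrier; in SMD acetonitrile leaves this step's barrier about the same.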